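For the step `FC(F)(F)c1cccc([N:9]=[N+:1]=[N-:2])c1.CO[C:8](C)=[CH2:7]>>CO[C@:8]1(C)[N:9](c2cccc(C(F)(F)F)c2)[N:1]=[N:2][CH2:7]1`, which number is "the barrier", given that one saddle point can be quoted as several?

Two bonds form, N9-C8 and N2-C7, and none breaks as drawn. N9-N1 drops to a single bond, and C8-C7 drops to a single bond. As drawn, from left to right, this step is a 1,3-dipolar cycloaddition of an azide to an alkene. N9 carries the benzene ring with the trifluoromethyl group, C8 carries the methoxy and methyl groups, and C7 is a methylene end. N9, N1, N2, C7 and C8 close a ring of five atoms in the product `CO[C@@]1(C)CN=NN1c1cccc(C(F)(F)F)c1`.

Three things about the height of the saddle point stay open. From which starting point is the climb counted, the separated molecules or the complex that they form? How far does the height move when the structures stay as they are and the level of theory changes? What does a surrounding continuum do to it?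

An answer needs a convention: the level is ωB97M-V/def2-TZVP//B3LYP-D3(BJ)/def2-SVP in the gas phase, the energies are given in electronic energy and a barrier is counted from the separated molecules, unless something else is named. On that footing, the step carries an 18.7 kcal/mol barrier at ωB97M-V/def2-TZVP//B3LYP-D3(BJ)/def2-SVP in the gas phase, in electronic energy, above the separated molecules.

The starting point comes next. The reactant end of the path is a minimum of its own, the complex of the two partners, and the same saddle point stands at a 25.0 kcal/mol barrier at ωB97M-V/def2-TZVP//B3LYP-D3(BJ)/def2-SVP in the gas phase, in electronic energy, above the complex of the two partners. How far apart do the two zeros lie at the level that supplied the structures? Counted from the complex of the two partners the barrier in electronic energy at B3LYP-D3(BJ)/def2-SVP in the gas phase is 8.5 kcal/mol higher than counted from the separated molecules. The depth of the complex is no sharp number here: in a double-zeta basis close partners borrow each other's basis functions, and that lowers both the complex and the transition state by a few kcal/mol against the separated molecules.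

Now the level of theory, with the structures held fixed. Keeping the structures of the saddle point and of the minima on both sides as B3LYP-D3(BJ)/def2-SVP gave them, the barrier in electronic energy above the separated molecules in the gas phase is 11.2 kcal/mol at B3LYP-D3(BJ)/def2-SVP, 17.6 kcal/mol at M06-2X/6-311+G(d,p), 15.6 kcal/mol at ωB97X-D/def2-SVP and 18.7 kcal/mol at ωB97M-V/def2-TZVP. Each shift can also be read against the level that supplied the structures. From B3LYP-D3(BJ)/def2-SVP to M06-2X/6-311+G(d,p)//B3LYP-D3(BJ)/def2-SVP the barrier, counted from the separated molecules, rises by 6.4 kcal/mol; both barriers are in electronic energy in the gas phase. In the same way, from B3LYP-D3(BJ)/def2-SVP to ωB97X-D/def2-SVP//B3LYP-D3(BJ)/def2-SVP the barrier, counted from the separated molecules, rises by 4.4 kcal/mol; both barriers are in electronic energy in the gas phase.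

Last comes the surrounding continuum, tried in three forms, each at the level that supplied the structures. In the first form, at B3LYP-D3(BJ)/def2-SVP, in electronic energy, a conductor-like polarizable continuum model of acetonitrile in place of the gas phase moves the barrier, counted from the separated molecules, by 0.9 kcal/mol: the two values count as about the same. In the second, at B3LYP-D3(BJ)/def2-SVP, in electronic energy, the SMD (solvation model based on density) continuum model of acetonitrile in place of the gas phase moves the barrier, counted from the separated molecules, by 0.8 kcal/mol: the two values count as about the same. In the third, at B3LYP-D3(BJ)/def2-SVP, in electronic energy, a conductor-like polarizable continuum model of toluene in place of the gas phase moves the barrier, counted from the separated molecules, by 0.5 kcal/mol: the two values count as about the same.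

Where does the step lead? The path has a reaction energy of -19.4 kcal/mol at B3LYP-D3(BJ)/def2-SVP in the gas phase, in electronic energy, between the minima at the two ends of the path. The step has a reaction energy of -24.6 kcal/mol at ωB97M-V/def2-TZVP//B3LYP-D3(BJ)/def2-SVP in the gas phase, in electronic energy, between the minima at the two ends of the path.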